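The allyl member: `CC[C:9]#[N+:3][CH2-:8].C=CC[CH:2]=[CH2:5]>>C=CC[C@@H:2]1[C:9](CC)=[N:3][CH2:8][CH2:5]1`. The cyclopropyl member: `CC[C:9]#[N+:3][CH2-:8].C1CC1[CH:2]=[CH2:5]>>CC[C:9]1=[N:3][CH2:8][CH2:5][C@H:2]1C1CC1`. Taken from left to right as drawn, each of the two reactions is a 1,3-dipolar cycloaddition of a nitrile ylide to an alkene.

The single change between the two: an allyl group in the allyl member, a cyclopropyl group in the cyclopropyl member, in the same place on the alkene. The left-hand side of each reaction has two molecules. One is the same nitrile ylide in both members, an ethyl group on C9, then N3, then the methylene end C8. The other is the alkene, with its double bond between C2 and C5. The right-hand side of each reaction has one molecule, with a five-membered ring that holds one nitrogen atom. Two bonds form, the same two in both members: C9-C2 and C8-C5. The ring atoms, in order, are C2, C9, N3, C8 and C5. C2-C5 drops to a single bond. The formal charges of the ylide are gone, and the triple bond at N3 is a double bond on the right-hand side, to the carbon with the ethyl group. The changed group stands directly on C2, an atom whose bonds change, on both sides of each reaction. The allyl group is attached through its methylene carbon, the cyclopropyl group through a carbon of its three-membered ring. On the right-hand side C2 is a ring carbon with C9 and C5 as its ring neighbours, and the group stands outside the ring.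

Reactants and products keep the structures optimised at B3LYP-D3(BJ)/def2-SVP, where their harmonic frequencies are computed as well; a reaction energy is, for both members, the difference between the separate, relaxed molecules of the two sides, left-hand side subtracted from right-hand side; the reaction energies compared come from the single level B3LYP-D3(BJ)/def2-SVP, for the gas phase; two reaction energies within 1.0 kcal/mol of each other are too close to call; otherwise the more negative one is named as the lower; in the zero-point-corrected energy each molecule's electronic energy is raised by the zero-point energy of its harmonic vibrations. The allyl member has a reaction energy of -73.0 kcal/mol in electronic energy, the cyclopropyl member one of -71.2 kcal/mol; the difference comes to 1.8 kcal/mol, and the lower value belongs to the allyl member. The allyl member's reaction energy in the zero-point-corrected energy amounts to -66.9 kcal/mol, the cyclopropyl member's to -65.2 kcal/mol, so that the allyl member lies 1.7 kcal/mol lower. Run the cyclopropyl member's reaction forwards and the allyl member's backwards, on paper: the energy of that exchange is the cyclopropyl member's reaction energy less the allyl member's. The allyl member's reaction energy shifts by +6.1 kcal/mol between electronic energy and the zero-point-corrected energy; the cyclopropyl member's shifts by +6.0 kcal/mol; that takes the difference from +1.8 kcal/mol to +1.7 kcal/mol: a change of 0.1 kcal/mol. In this class, where 328 pairs of 315 reactions are counted, a pair's difference changes by a median of 0.2 kcal/mol, against 6.1 kcal/mol for a reaction energy alone, both as sizes; in eight pairs out of ten the change is 0.4 kcal/mol or less; a lower member can be named in electronic energy in 225 pairs: in the zero-point-corrected energy the same member is lower in 219, the other in none, and the call is too close in 6; this pair was itself counted for the class. Given a further pair from this class, estimate the difference in the zero-point-corrected energy by the one in electronic energy; eight times out of ten the two lie within 0.4 kcal/mol; the lower member stays the lower in 219 of 225 pairs that can be ranked; single reaction energies are shifted at least twice as much, 6.1 kcal/mol against 0.2 kcal/mol in the median; whether the harmonic treatment is right in itself, these counts do not say. This pair: a change of 0.1 kcal/mol in the difference, within the 0.4 kcal/mol that covers eight pairs in ten; in electronic energy as in the zero-point-corrected energy, the lower reaction energy belongs to the allyl member.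

How often such an estimate holds was counted on some computed cases of the class; for further cases it may hold less often.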